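Look at the reactant `C[N:2]([C:7]#[CH:3])/[N:6]=[N:4]\[H]` and read off what sits where. N2 carries three things: a methyl group, the alkyne carbon C7, and N6. C7 is triply bonded to the terminal carbon C3, which holds one hydrogen of its own. N6 is doubly bonded to N4, and N4 bears H4. The products are `C[N:2]=[C:7]=[CH2:3]` and `[N:4]#[N:6]`.

Which bonds must change? C3-H4 forms. N4-H4 breaks. N2-N6 breaks. In the drawn structures N6-N4 rises to a triple bond, N2-C7 rises to a double bond, and C7-C3 drops to a double bond. Count the atoms involved, H4, N4, N6, N2, C7 and C3, and you have a ring of six atoms at the transition state.

What would you expect from the drawing alone? The forecaster reasoned that losing dinitrogen gives a very large driving force, so the transition state should be early. It thought that a weak nitrogen-nitrogen single bond would be traded for a strong triple bond. The forecaster pictured all the changes happening in one motion around the ring, so it expected a single stage with no intermediate. On timing, the forecaster held that moving the hydrogen is cheap, so N4-H4 should change before N2-N6. The forecaster expected the barrier to sit below that of ordinary fragmentations of this kind, while it still guessed a moderate value.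

Now walk the path with me. Two conventions come before anything else: the bond orders are of Wiberg's kind, in the IAO basis, and the level is B3LYP-D3(BJ)/def2-SVP in the gas phase and the energies are given in electronic energy, unless something else is named; a barrier is counted from the minimum at the reactant end of the path.

How high is the climb? The calculation gives a 5.2 kcal/mol barrier in electronic energy above the minimum at the reactant end of the path at B3LYP-D3(BJ)/def2-SVP in the gas phase. On the same geometries the calculation gives a 7.0 kcal/mol barrier in electronic energy above the minimum at the reactant end of the path at ωB97M-V/def2-TZVP//B3LYP-D3(BJ)/def2-SVP in the gas phase. On the height: the blind forecast of 24.0 kcal/mol for the barrier in electronic energy above the minimum at the reactant end of the path at B3LYP-D3(BJ)/def2-SVP in the gas phase came out 18.8 kcal/mol too high.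

Where on the path does the top stand? By the calculation, the transition state comes at 33% of the stretch of the path in which the bonds change. On the position: the blind forecast that the transition state would be early holds: judged by how far the bond changes have come, the transition state is early.

Go past the top and keep your eye on three things: where H4 stands between N4 and C3, and how long the link from N2 to N6 has become. The calculation finds that 51% into the stretch of the path in which the bonds change, the electronic energy at B3LYP-D3(BJ)/def2-SVP in the gas phase stands at 1.8 kcal/mol above the minimum at the reactant end of the path; C3-H4 is 1.58 Å long (bond order 0.29), N4-H4 is 1.23 Å long (0.56), N2-N6 is 1.81 Å long (0.47).

What about the two bonds to H4, the one being given up and the one being made? By the calculation, along the path N4-H4 and C3-H4 change together. And the nitrogen-nitrogen single bond against the hydrogen's departure? On the sequence: the blind forecast that N4-H4 would change before N2-N6 along the path meets numbers that point both ways: the bond orders midway lean against it and put N2-N6 ahead, those near the product end put N4-H4 slightly ahead, and neither bond leads by enough on every measure for a firm call.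

Now move on to the product end and look at the same three distances, asking whether dinitrogen is still attached to anything. The calculation finds that 96% into the stretch of the path in which the bonds change, the electronic energy at B3LYP-D3(BJ)/def2-SVP in the gas phase stands at -46.7 kcal/mol above the minimum at the reactant end of the path; C3-H4 is 1.10 Å long (bond order 0.87), N4-H4 is 2.03 Å long (0.03), N2-N6 is 2.12 Å long (0.08).

Did you meet any resting place on the way from one end to the other? On the shape of the path: the blind forecast that the path would run in one stage holds: the path has a single stage.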